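`c1ccc([C:5]#[N+:3][S-:8])cc1.CO[C:1]#[CH:9]`

Bonds to make: C5-C9 forms and S8-C1 forms, and these two close the ring. No bond breaks outright. C5-N3 and C9-C1 are each drawn triple in the reactants and stand as ring bonds in the product, with the same atoms still joined. The whole reaction, labelled: `c1ccc([C:5]#[N+:3][S-:8])cc1.CO[C:1]#[CH:9]>>CO[c:1]1[s:8][n:3][c:5](-c2ccccc2)[cH:9]1`.

Now the two molecules. Benzonitrile sulfide, `c1ccc([C:5]#[N+:3][S-:8])cc1`, is a chain of three atoms, C5, N3 and S8, with a phenyl group on C5. As drawn, N3 carries the formal plus charge and S8, at the end of the chain, carries the formal minus charge. Neither N3 nor S8 bears a substituent. Methoxyacetylene, `CO[C:1]#[CH:9]`, has two reacting carbons: C1 holds the methoxy group through its oxygen, and C9 is the terminal carbon with its one hydrogen. The methyl of that methoxy group stands on the oxygen, one atom out from C1.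

The product, `CO[c:1]1[s:8][n:3][c:5](-c2ccccc2)[cH:9]1`, is an isothiazole. It is a neutral five-membered ring holding one sulfur, one nitrogen and three carbons, with a phenyl group and a methoxy group as its two substituents. Going round the ring from the sulfur: S8, N3, C5, C9, C1, and back to S8. S8 and N3 are neighbours in the chain and stay neighbours in the ring. The methoxy group stays on C1, now the ring carbon beside S8. The phenyl group stays on C5, now the ring carbon beside N3. C9 keeps its hydrogen and stands between those two substituted carbons.

As drawn, this reaction is a 1,3-dipolar cycloaddition of a nitrile sulfide to an alkyne; a card of that class is counted over 41 such reactions that we have computed ourselves, each with a path that joins its two ends; all of them are computed here along the path that bonds the substituted carbon of the alkyne to the sulfur end of the dipole, and pair a nitrile sulfide with a terminal alkyne. A barrier counts from the separated molecules; all energies are electronic, at ωB97M-V/def2-TZVP//B3LYP-D3(BJ)/def2-SVP in the gas phase. The card's median barrier is 8.4 kcal/mol, and eight of ten of its barriers lie between 5.6 kcal/mol and 11.5 kcal/mol. With each member left out in turn, the median of the others misses its barrier by 1.9 kcal/mol on the mean and comes within two kcal/mol for 44% of them. For this reaction the estimate, the median of the other members, is 8.4 kcal/mol. Computed for this reaction itself, the barrier is 11.1 kcal/mol. This barrier lies inside the span in which eight of ten of the card's barriers lie. The estimate missed by 2.7 kcal/mol, too low; that is larger than the card's mean error of 1.9 kcal/mol. At the saddle point, for C5-C9 the card's middle eight tenths run from 2.16 Å to 2.36 Å, the card's estimate is 2.24 Å, the calculated length 2.34 Å; for S8-C1 the card's middle eight tenths run from 2.71 Å to 3.32 Å, the card's estimate is 2.85 Å, the calculated length 2.71 Å. The saddle point is early, judged by how far the bond changes have come.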